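In `C1CO[B:5]([CH3:3])O1` the boron atom B5 carries the methyl carbon C3 and two oxygens of a five-membered ring. In `O=[N+]([O-])c1cccc([C:9](=[O:4])[OH:2])c1` the carboxyl carbon C9 carries O4 and O2, H2 sits on O2, and a nitro group stands meta to the acid group on the benzene ring. The step as drawn is `C1CO[B:5]([CH3:3])O1.O=[N+]([O-])c1cccc([C:9](=[O:4])[OH:2])c1>>[CH4:3].O=[N+]([O-])c1cccc([C:9]([O:4][B:5]2OCCO2)=[O:2])c1`.

As drawn, from left to right, this step is a protonolysis of a carbon-boron bond by a carboxylic acid through a six-membered ring.

B5-O4 forms and C3-H2 forms; B5-C3 breaks and H2-O2 breaks. In the carboxyl group, O2-C9 rises to a double bond and C9-O4 drops to a single bond. The methyl group leaves as methane, and the boron atom ends up on the carboxyl group.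

Several matters stay open. How high is the saddle point of this step? From which starting point is that height counted? What happens to the number on the same structures at other levels of theory? And where does the step end?

Take the height first. Unless something else is named, barriers are counted from the separated molecules and given in electronic energy, in the gas phase, at ωB97M-V/def2-TZVP//B3LYP-D3(BJ)/def2-SVP. For this step the calculation gives a barrier of 26.2 kcal/mol at ωB97M-V/def2-TZVP//B3LYP-D3(BJ)/def2-SVP in the gas phase, in electronic energy, above the separated molecules.

Next comes the starting point of the count. The two partners also form a complex, the minimum at the reactant end of the path. The same saddle point has a barrier of 36.8 kcal/mol at ωB97M-V/def2-TZVP//B3LYP-D3(BJ)/def2-SVP in the gas phase, in electronic energy, above the complex of the two partners.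

How far apart do the two zeros lie? Counted from the complex of the two partners the barrier in electronic energy at B3LYP-D3(BJ)/def2-SVP in the gas phase is 14.7 kcal/mol higher than counted from the separated molecules. One caution: in a basis of this size each partner borrows the other's basis functions once the two are close, which lowers the complex and the transition state by a few kcal/mol against the separated molecules (basis-set superposition).

What do other levels give for the same geometries? One set of structures, the saddle point and the minima on both sides as optimised at B3LYP-D3(BJ)/def2-SVP, gives a barrier in electronic energy above the separated molecules in the gas phase of 22.3 kcal/mol at B3LYP-D3(BJ)/def2-SVP, 25.4 kcal/mol at B3LYP-D3(BJ)/6-31G(d), 28.7 kcal/mol at B3LYP-D3(BJ)/def2-TZVP, 26.7 kcal/mol at M06-2X/6-311+G(d,p) and 26.2 kcal/mol at ωB97M-V/def2-TZVP.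

Each of these can be read against the level of the geometry. Here from B3LYP-D3(BJ)/def2-SVP to B3LYP-D3(BJ)/6-31G(d)//B3LYP-D3(BJ)/def2-SVP the barrier, counted from the separated molecules, rises by 3.1 kcal/mol; both barriers are in electronic energy in the gas phase. Next, from B3LYP-D3(BJ)/def2-SVP to B3LYP-D3(BJ)/def2-TZVP//B3LYP-D3(BJ)/def2-SVP the barrier, counted from the separated molecules, rises by 6.4 kcal/mol; both barriers are in electronic energy in the gas phase. Last, from B3LYP-D3(BJ)/def2-SVP to M06-2X/6-311+G(d,p)//B3LYP-D3(BJ)/def2-SVP the barrier, counted from the separated molecules, rises by 4.4 kcal/mol; both barriers are in electronic energy in the gas phase.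

Where does the step lead? The path has a reaction energy of -10.6 kcal/mol at ωB97M-V/def2-TZVP//B3LYP-D3(BJ)/def2-SVP in the gas phase, in electronic energy, between the minima at the two ends of the path. The calculation also gives a reaction energy of -10.4 kcal/mol at B3LYP-D3(BJ)/def2-SVP in the gas phase, in electronic energy, between the minima at the two ends of the path.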